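`O=C1NCC[C:5](=[O:1])c2ccn(Cc3ccccc3)c21.[IrH+:4]<-1<-2<-3<-4<-5(<-[c]6([c]1([c-]2(C)[c]3(C)[c]64C)C)C)[O:6]CC[NH:7]5C`

Our organic partner is a ketone, C5 double-bonded to O1, in a seven-membered lactam ring fused to a pyrrole that carries a benzyl group on nitrogen, and it is held beside an iridium complex with no bond to the metal. The step runs like this: `O=C1NCC[C:5](=[O:1])c2ccn(Cc3ccccc3)c21.[IrH+:4]<-1<-2<-3<-4<-5(<-[c]6([c]1([c-]2(C)[c]3(C)[c]64C)C)C)[O:6]CC[NH:7]5C>>O=C1NCC[C@@H:5]([OH:1])c2ccn(Cc3ccccc3)c21.[Ir+:4]<-1<-2<-3<-45([N:7](C)CC[O:6]5)<-[c]5(C)[c]1(C)[c]2([c-]3([c]54C)C)C`. OrbMol v2 (a neural network potential) yielded the structures and energies. In the starting complex Ir4 bears pentamethylcyclopentadienyl and an amino alkoxide. The alkoxide sits on the metal through O6 and the amine through N7, which also holds a methyl group and H7, while H4 sits on Ir4. The whole is neutral, as the charges drawn on the metal and on its ring cancel. At the start and at the end the two drawn molecules lie together as one complex. What happens here is the reduction of a carbonyl group by an iridium hydride and the amine bound beside it. As the drawing has it, C5-H4 and O1-H7 form while Ir4-H4 and N7-H7 break.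

The forecaster was given the drawing, the kind of step, the method and a note on the starting form, and no number. The forecaster reasoned that the methylated ring was a strong donor that pushed electron density onto Ir4 and made H4 a good hydride, while N7 supplied an acidic H7 and O6 stayed on the metal. It pictured one concerted but uneven transfer through a six-membered ring, with H4 reaching C5 first and H7 lagging as O1 took on negative charge. It judged the carbonyl a poor acceptor, as the electron-rich pyrrole conjugated with it and that conjugation was lost when C5 pyramidalised, and it counted the contact between N7 and O1 in the start as stabilisation held against the barrier. It weighed the new carbon-hydrogen and oxygen-hydrogen bonds against an electron-poor metal and the lost conjugation, with donation from the amido nitrogen and the alkoxide, and a hydrogen bond to the new hydroxyl, paying back much of the cost. That left the step, in its view, close to thermoneutral and slightly uphill. Taking the step as hydride-led, it placed the saddle point central to slightly late for H4, with C5-H4 still long and Ir4-H4 only moderately stretched.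

Now the calculation. OrbMol v2 approximates ωB97M-V/def2-TZVPD, and a small network trained at that level on like steps corrected the electronic energies. Take the energies first. Values are gas-phase electronic energy, counted from the starting form. The partners face a climb of 18.2 kcal/mol to the saddle point. The start is one located arrangement of the partners, in one conformer, which need not be the lowest. For the barrier the forecast was 10.0 kcal/mol, 8.2 kcal/mol too low. The end lies 5.1 kcal/mol above the start, which leaves 13.1 kcal/mol for the reverse step. The guess for the end minus the start, 1.5 kcal/mol, proved 3.6 kcal/mol too low. The electronic energies hold no zero-point energy, and a hydrogen moves in this step.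

The hydride still bridges metal and carbon at the transition state, nearer to carbon, while the proton is on the move. At the outset Ir4-H4 is 1.58 Å, at the top 1.91 Å. The guess of 1.77 Å for Ir4-H4 at the saddle point ended up 0.14 Å too short. At the top C5-H4 is 1.22 Å, at the finish 1.10 Å. For C5-H4 at the transition state the forecast stood at 1.55 Å, 0.33 Å too long. N7-H7 runs from 1.02 Å at the outset to 1.17 Å at the top. No length is given for O1-H7 in the transition state, where the method is less certain. At the finish O1-H7 is 0.98 Å. O1-C5 runs from 1.22 Å through 1.33 Å at the top to 1.41 Å. Ir4-N7 measures 2.09 Å at the top, against 2.15 Å at the outset and 1.97 Å at the finish. Ir4-O6 is 2.08 Å at the outset, 2.02 Å at the top and 1.97 Å at the finish. The angle Ir4-H4-C5 is 156° at the top, and the angle N7-H7-O1 is 171° at the top. The remaining steps of the cycle were not computed.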